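`F/[CH:8]=[CH:2]/[CH:7]=[CH2:4].c1coc([CH:1]=[O:9])n1`

Six atoms make up the ring we draw on the board: C8, C2, C7 and C4 from the diene `F/[CH:8]=[CH:2]/[CH:7]=[CH2:4]`, and C1 and O9 from the aldehyde `c1coc([CH:1]=[O:9])n1`. C8 carries the fluorine and C1 carries the oxazole ring. The two ends of the diene are C4 and C8, and the two ends of the carbon-oxygen double bond are C1 and O9, which gives two ways of pairing them. One way is the meta pairing, `F/[CH:8]=[CH:2]/[CH:7]=[CH2:4].c1coc([CH:1]=[O:9])n1>>F[C@H:8]1[CH:2]=[CH:7][CH2:4][C@@H:1](c2ncco2)[O:9]1`, with C4-C1 and C8-O9 as the new bonds. The other is the ortho pairing, `F/[CH:8]=[CH:2]/[CH:7]=[CH2:4].c1coc([CH:1]=[O:9])n1>>F[C@H:8]1[CH:2]=[CH:7][CH2:4][O:9][C@H:1]1c1ncco1`, with C8-C1 and C4-O9 as the new bonds. In the drawings, C7-C2 rises to a double bond, and C4-C7, C2-C8 and C1-O9 each drop to a single bond.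

Let us read the products. Each is a six-membered ring holding one oxygen. In the meta products O9 lies between C8 and C1, and both substituted carbons are bonded to that oxygen. In the ortho products C8 and C1 are bonded directly to each other, and O9 lies between C1 and C4. Each pairing also comes in two shapes of the transition state, endo and exo. We write the four products in a column: endo meta `F[C@H]1C=CC[C@@H](c2ncco2)O1`, endo ortho `F[C@H]1C=CCO[C@H]1c1ncco1`, exo meta `F[C@@H]1C=CC[C@@H](c2ncco2)O1`, exo ortho `F[C@H]1C=CCO[C@@H]1c1ncco1`.

Four paths leave the same two molecules, and several things are open. How far has each new bond come at each transition state? How high is each barrier? Does the pairing or the shape separate the paths? And what happens to the reaction energies?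

We begin with the bonds, and bond orders are Wiberg bond orders in the IAO basis, at B3LYP-D3(BJ)/def2-SVP. Take the endo meta ring, with its new bonds C4-C1 and C8-O9. C4-C1 has covered 44% of the way to its product bond order at the transition state of the endo meta path, and C8-O9 has covered 34% of the way to its product bond order. Now the endo ortho ring, with C8-C1 and C4-O9. C8-C1 has covered 43% of the way to its product bond order at the transition state of the endo ortho path, and C4-O9 has covered 43% of the way to its product bond order. We return to the meta pairing in its exo shape. C4-C1 has covered 41% of the way to its product bond order at the transition state of the exo meta path, and C8-O9 has covered 35% of the way to its product bond order. The exo ortho ring comes next. C8-C1 has covered 37% of the way to its product bond order at the transition state of the exo ortho path, and C4-O9 has covered 46% of the way to its product bond order.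

Now the heights of the four saddle points. The level is ωB97M-V/def2-TZVP//B3LYP-D3(BJ)/def2-SVP in the gas phase, the energies are given in electronic energy and a barrier is counted from the separated molecules, unless something else is named. We write the four down the board, in rising order of the barrier in electronic energy above the separated molecules at ωB97M-V/def2-TZVP//B3LYP-D3(BJ)/def2-SVP in the gas phase: the endo meta path, 19.4 kcal/mol; the exo meta path, 20.5 kcal/mol; the endo ortho path, 24.5 kcal/mol; the exo ortho path, 25.9 kcal/mol.

Next we put the two meta paths against each other. The endo meta path is favoured over the exo meta path, of the paths computed. In the calculation, the barrier in electronic energy above the separated molecules at ωB97M-V/def2-TZVP//B3LYP-D3(BJ)/def2-SVP in the gas phase of the exo meta path lies 1.1 kcal/mol above that of the endo meta path. Across the pairings, the barrier in electronic energy above the separated molecules at ωB97M-V/def2-TZVP//B3LYP-D3(BJ)/def2-SVP in the gas phase of the endo ortho path lies 5.1 kcal/mol above that of the endo meta path. For the remaining path, the barrier in electronic energy above the separated molecules at ωB97M-V/def2-TZVP//B3LYP-D3(BJ)/def2-SVP in the gas phase of the exo ortho path lies 6.5 kcal/mol above that of the endo meta path.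

What sets these transition states apart? We ask where each one stands along its path. On average the two forming bonds stand at 39% of their change in bond order at the transition state of the endo meta path, and the transition state of the endo meta path is early. On average the two forming bonds stand at 38% of their change in bond order at the transition state of the exo meta path, and the transition state of the exo meta path is early. On average the two forming bonds stand at 43% of their change in bond order at the transition state of the endo ortho path, and the transition state of the endo ortho path is central. On average the two forming bonds stand at 41% of their change in bond order at the transition state of the exo ortho path, and the transition state of the exo ortho path is central.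

How evenly do the two new bonds grow in each ring? The optimised structures give this answer: in rising order of the synchronicity at the transition state: the endo meta path, 0.87, and the exo ortho path, 0.89, and the exo meta path, 0.92, about the same; the endo ortho path, 1.00.

We turn to the finished rings and the energy between the two sides. In rising order of the reaction energy in electronic energy between the separate, relaxed molecules of the two sides at ωB97M-V/def2-TZVP//B3LYP-D3(BJ)/def2-SVP in the gas phase: the exo meta path, -37.1 kcal/mol, and the endo meta path, -36.2 kcal/mol, about the same; the exo ortho path, -27.8 kcal/mol; the endo ortho path, -26.2 kcal/mol.

Does the reaction energy go along with the barrier across these four paths?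

Among the four paths, in four of the five pairs that differ in both, the lower barrier in electronic energy above the separated molecules at ωB97M-V/def2-TZVP//B3LYP-D3(BJ)/def2-SVP in the gas phase goes with the lower reaction energy between the separate, relaxed molecules of the two sides, in the other one with the higher; in one further pair the barrier differs though the reaction energy does not.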